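`[H]/N=[C:2]1/C[N:3]1C(C)=O.[H][H]`

Student: If a paper quotes a barrier for adding dihydrogen across the ring bond of this acyl aziridine imine, how does that number depend on the level named beside it?

Tutor: Begin with the ring of four atoms in which the bonds change at the saddle point: C2, N3, Ha and Hb. The reactants are `[H]/N=[C:2]1/C[N:3]1C(C)=O` and `[H][H]`. In the heterocycle as drawn, C2 carries the exocyclic imine nitrogen, N3 carries the acetyl group, and a methylene carbon joins the two. The product is `[H]/N=[CH:2]/C[NH:3]C(C)=O`, an open chain. Reading one drawing against the other tells you what has to happen. Ha-Hb breaks, and N3-C2 breaks. C2-Hb forms, and N3-Ha forms. All four changes belong to the same step, and each of the four atoms takes part in two of them.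

The saddle point and the minima on both sides were optimised at B3LYP-D3(BJ)/def2-SVP; every other level is a single point on those geometries. That leaves two questions open. By how much does the barrier differ when another level is applied to these structures, and which way? And how high is it at each level?

A convention is needed before any energy is named: unless something else is named, an energy here is an electronic energy at B3LYP-D3(BJ)/def2-SVP in the gas phase, and a barrier is counted from the separated molecules.

Take the shifts one at a time, beginning with the level whose name stands closest to the geometry's own. In electronic energy in the gas phase, the change from B3LYP-D3(BJ)/def2-SVP to B3LYP/def2-SVP//B3LYP-D3(BJ)/def2-SVP raises the barrier, counted from the separated molecules, by 2.8 kcal/mol. Next comes a level with another name and another basis set. In electronic energy in the gas phase, the change from B3LYP-D3(BJ)/def2-SVP to M06-2X/def2-TZVP//B3LYP-D3(BJ)/def2-SVP raises the barrier, counted from the separated molecules, by 5.8 kcal/mol. The remaining level is treated the same way. In electronic energy in the gas phase, the change from B3LYP-D3(BJ)/def2-SVP to ωB97M-V/def2-TZVP//B3LYP-D3(BJ)/def2-SVP raises the barrier, counted from the separated molecules, by 3.8 kcal/mol.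

Now the heights themselves, in the same order of levels. For the geometry's own level the calculation finds a 43.1 kcal/mol barrier in electronic energy above the separated molecules at B3LYP-D3(BJ)/def2-SVP in the gas phase. The single point at the second level yields a 45.8 kcal/mol barrier in electronic energy above the separated molecules at B3LYP/def2-SVP//B3LYP-D3(BJ)/def2-SVP in the gas phase. At the third level the result is a 48.9 kcal/mol barrier in electronic energy above the separated molecules at M06-2X/def2-TZVP//B3LYP-D3(BJ)/def2-SVP in the gas phase. The fourth level puts the four-atom saddle point at a 46.9 kcal/mol barrier in electronic energy above the separated molecules at ωB97M-V/def2-TZVP//B3LYP-D3(BJ)/def2-SVP in the gas phase.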